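What can be read off the drawing before any number is asked for? The reactant `C[C@H:3](O)[N+:4]([O-:1])=[CH2:6]` has a nitrogen N4 with a formal positive charge, bonded to three atoms: the oxygen O1 with its formal negative charge, the methylene carbon C6 by a double bond, and the carbon C3. C3 in turn bears a methyl group, a hydroxyl group and one hydrogen.

Which bonds must change? The two products share one loss. In channel 2, written `C[C@H:3](O)[N+:4]([O-:1])=[CH2:6]>>C[CH:3](O)[CH2:6][N:4]=[O:1]`, C3-N4 breaks and C3-C6 forms, and the product `CC(O)CN=O` has a nitroso group at the end of a carbon chain. In channel 1, written `C[C@H:3](O)[N+:4]([O-:1])=[CH2:6]>>C[CH:3](O)[O:1][N:4]=[CH2:6]`, C3-N4 breaks and C3-O1 forms, and the product `[CH2:6]=[N:4][O:1][CH:3](C)O` has C3 attached to oxygen beside a nitrogen that keeps its drawn double bond to the methylene group. In each channel the reacting atoms form a ring of three atoms at the transition state.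

What would one say from the drawings alone? The forecaster reasoned that breaking the bond to the positive nitrogen would leave C3 cation-like, and that the hydroxyl and methyl groups would stabilise that charge. The forecaster pictured the rest of the molecule as anion-like, with its negative charge on O1. The forecaster argued that O1 should therefore be the natural acceptor for C3, and that C6 would carry too little charge to serve as one. It reasoned also that the product with oxygen bonded to C3 should be the better sink, while the nitroso product would be the poorer one. The forecaster expected that channel 1 would have the lower barrier by a wide gap.

To judge this, one has to know what kind of energy is meant: what follows is electronic energy at B3LYP-D3/TZVP in the gas phase wherever nothing else is named, with each barrier counted from the reactant as the data set optimised it on its own. The energies are the RGD1 data set's own, at B3LYP-D3/TZVP; the set assigned each saddle point to its reaction with a trained classifier and reports no path followed from any of them at a DFT level; bond orders and charges are ours, at B3LYP-D3(BJ)/def2-SVP on the data set's geometries. On the two barriers: the blind forecast that channel 1 would have the lower barrier does not hold: the barrier in electronic energy at B3LYP-D3/TZVP in the gas phase (above the reactant as the data set optimised it on its own) on channel 2, 51.4 kcal/mol, is lower than that on channel 1, 57.5 kcal/mol. As for the distance between them, the blind forecast of 18.0 kcal/mol for the gap by which channel 1 would lie below the other, both barriers taken in electronic energy at B3LYP-D3/TZVP in the gas phase (above the reactant as the data set optimised it on its own), came out 24.1 kcal/mol too large.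

The plain result comes next: channel 2 has the lower barrier of the two channels told here, and the barrier in electronic energy at B3LYP-D3/TZVP in the gas phase (above the reactant as the data set optimised it on its own) of channel 2 lies 6.1 kcal/mol below that of channel 1.

Do the products stand the same way round? Here the reaction energy in electronic energy at B3LYP-D3/TZVP in the gas phase (between the molecules of the two sides, each as the data set optimised it on its own) on channel 2, 10.1 kcal/mol, is higher than that on channel 1, -6.3 kcal/mol.

What do the saddle points look like? The optimised structure of channel 2 has lengths of 2.36 Å for C3-C6 and 2.17 Å for C3-N4 at the transition state of channel 2. That of channel 1 shows lengths of 2.27 Å for C3-O1 and 2.19 Å for C3-N4 at the transition state of channel 1. For the bond that both channels give up, C3-N4 at the transition state of channel 1, 2.19 Å, and that bond at the transition state of channel 2, 2.17 Å, are about the same.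

A length alone does not say how far a bond has changed, and a measure has to be fixed: by bond order is meant the Wiberg bond order in the IAO basis, at B3LYP-D3(BJ)/def2-SVP on the data set's geometries. With that measure, at the transition state of channel 2, C3-C6 is less advanced than C3-N4, and C3-N4 is further along than C3-O1 at the transition state of channel 1. How far have the bonds come on average? In the calculation the mean share of their change in bond order that the two forming and breaking bonds have made at the transition state of channel 1, 45%, is smaller than that at the transition state of channel 2, 51%. Where does that put the saddle points? By this count the transition state is central in both channels. How evenly do the two bonds share the change within each saddle point? Between the channels, the synchronicity at the transition state of channel 1, 0.34, is smaller than that at the transition state of channel 2, 0.58.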